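`Fc1ccccc1[C@H:7]1[CH2:5][C@H:8]2[CH:9]=[CH:6][C@@H:10]1[CH:1]=[CH:11]2`

An ortho-fluorophenyl group sits on C7, one end of the saturated bridge, and C7 also carries one hydrogen. Its neighbour C5 is a plain methylene. The bridgehead carbons C8 and C10 carry one hydrogen each, with C5 bonded to C8 and C7 bonded to C10. Whole step, labelled: `Fc1ccccc1[C@H:7]1[CH2:5][C@H:8]2[CH:9]=[CH:6][C@@H:10]1[CH:1]=[CH:11]2>>Fc1ccccc1[CH:7]=[CH2:5].[cH:8]1[cH:9][cH:6][cH:10][cH:1][cH:11]1`. As drawn, from left to right, this step is a retro-Diels-Alder loss of an alkene from a bicyclooctadiene to an arene.

Skeleton of the reactant, for my own reference: C8 and C10 are linked by three bridges. One is the alkene bridge C9 and C6, with C9 on C8 and C6 on C10. Another is the alkene bridge C11 and C1, with C11 on C8 and C1 on C10. The third is the saturated pair C5 and C7. Any two bridges make up a six-membered ring, so the skeleton holds three such rings. The four alkene carbons carry one hydrogen each. The drawing fixes the configuration at C7, C8 and C10, and neither product has a stereocentre.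

Two bonds break: C8-C5, from a bridgehead to the methylene, and C10-C7, from the other bridgehead to the aryl-bearing carbon. C7-C5 rises to a double bond, giving ortho-fluorostyrene, with the aryl group and one hydrogen on C7 and two hydrogens on C5. New on the other side is a benzene ring of C8, C9, C6, C10, C1 and C11, each bearing one hydrogen. C9-C6 and C1-C11, drawn double in the reactant, become bonds of that ring, and C8-C9, C8-C11, C6-C10 and C10-C1 gain double-bond character.

Both barriers are electronic energies in the gas phase, counted from the reactant at its lowest located minimum, on geometries from B3LYP-D3(BJ)/def2-SVP. The barrier of this step: 23.2 kcal/mol at B3LYP-D3(BJ)/def2-SVP; 20.9 kcal/mol at B3LYP-D3(BJ)/def2-TZVP; the move, -2.3 kcal/mol. For that change the class's median is -2.5 kcal/mol over 124 steps computed alike; eight of ten lie between -2.8 kcal/mol and -2.2 kcal/mol; this step lies inside that span. With the median of the class added, the barrier at B3LYP-D3(BJ)/def2-SVP met the one at B3LYP-D3(BJ)/def2-TZVP within 0.3 kcal/mol in eight of ten or more of the counted steps; the same sum and allowance serve for a next step computed alike. With nothing added this step's barrier at B3LYP-D3(BJ)/def2-SVP lies 2.3 kcal/mol from the one at B3LYP-D3(BJ)/def2-TZVP; the class's median brings it to 20.7 kcal/mol, which is 0.2 kcal/mol off: within the allowance. This step is one of the 124 steps counted. This step's barrier is better taken from ωB97M-V/def2-TZVP, which on the same geometries gives 31.5 kcal/mol.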